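Let us put on the board what the forecaster could see, and what not. It had the drawn reactant `[H]/N=[CH:9]/[NH:7][C:4](=O)[NH2:1]`, the three products `[H][H]`, `O=[C:4]=[NH:1]` and `N=[C:9]=[NH:7]`, and the list of bonds that change. It had no geometry, no energy and no bond order.

We read the drawing ourselves. C9 carries H9 and is bonded to N7. N7 is bonded to the carbonyl carbon C4, and C4 carries N1, which holds H1. Between the two drawings C9-H9 breaks, N1-H1 breaks and C4-N7 breaks, while H1-H9 forms. The reacting atoms H9, C9, N7, C4, N1 and H1 close a ring of six atoms at the transition state.

Now the reasoning from those drawings. The forecaster reasoned that H1, sitting on nitrogen, would be protic, and that H9 could leave C9 with hydride character. It reasoned that the two nitrogens on C9 should steady the positive charge developing there. The forecaster argued that three sigma bonds would be given up, and that the return should be only the bond between the two hydrogens and two new pi bonds in cumulenes. It expected a costly climb for a loss of dihydrogen, because the bond from carbon to hydrogen should have to stretch much before the bond between the hydrogens would pay anything back. The forecaster thought that the six-membered arrangement and the matched pair of proton and hydride should ease the climb compared with a four-centre elimination. For the geometry it expected both hydrogens to stand well off their heavy atoms, with H9 markedly stretched from C9 and H1 stretched from N1. The forecaster concluded that such stretched bonds to hydrogen would make the transition state look like the products.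

The energies at B97-D3/def2-mSVP are electronic energies with zero-point energy in the gas phase, each side as the set optimised it, the molecules of a side together as one complex: the energies and the saddle point come from the data set of Grambow, Pattanaik and Green, which checked that the motion of the imaginary mode fits the bonds that change and reports no path followed down from the saddle point. Ours, at B3LYP-D3(BJ)/def2-SVP on the set's geometries, are the bond orders (Wiberg, IAO basis), the IAO charges and any energy named at that level.

We begin with the hydrogen on carbon. The optimised structures show a C9-H9 distance of 1.10 Å in the reactant and a C9-H9 distance of 1.84 Å at the transition state. On that length, the forecast of 1.55 Å for C9-H9 came out 0.29 Å too short. What remains between these two atoms is a bond order of 0.18 for C9-H9.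

Next the hydrogen on nitrogen. Here we find an N1-H1 distance of 1.02 Å in the reactant and an N1-H1 distance of 1.54 Å at the transition state. The forecast of 1.35 Å for N1-H1 came out 0.19 Å too short. The bond order scheme assigns a bond order of 0.26 for N1-H1.

Between the two hydrogens the saddle point has an H1-H9 distance of 0.86 Å, to be set beside an H1-H9 distance of 0.75 Å in the products' complex. The charges on the pair are worth a line on the board. H9 carries a charge of 0.14 e on H9 in the reactant and a charge of -0.14 e on H9 at the transition state. H1 carries a charge of 0.26 e on H1 in the reactant and a charge of 0.13 e on H1 at the transition state.

That leaves the heavy-atom bond of the ring. For it the geometries give a C4-N7 distance of 1.40 Å in the reactant and a C4-N7 distance of 1.65 Å at the transition state. Side by side, the bond order of C9-H9 at the transition state, 0.18, is smaller than that of C4-N7, 0.66, and the bond order of C4-N7 at the transition state, 0.66, is larger than that of N1-H1, 0.26. Its two neighbours in the ring show a bond order of 1.54 for N7-C9 at the transition state and a bond order of 1.52 for N1-C4.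

How far has each bond come in this one picture? In shares of the change, C9-H9 stands at 80% of its change in bond order, and N1-H1 stands at 71% of its change in bond order. For the other two, H1-H9 stands at 64% of its change in bond order, and C4-N7 stands at 39% of its change in bond order. Over the whole set, the four forming and breaking bonds have made 64% of their change in bond order on average. As to where that places the saddle point between the two sides, the blind forecast that the transition state would be late holds: this is a late transition state.

Finally the energies. For the step as written the calculation yields a reaction energy that comes to 25.3 kcal/mol. The way back has a 45.9 kcal/mol reverse barrier above the products' complex. In the forward direction we write down a 71.2 kcal/mol barrier above the reactant. Against this number, the blind forecast of 80.0 kcal/mol for the barrier came out 8.8 kcal/mol too high.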